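The step on the page: `c1c(CC(Nc2ccc(cc2)Cl)=O)n(C)/c(=N/[c:1]2cc(c[cH:6][cH:5]2)OC)s1.[CH3:7]>>[CH:6]1=CC(OC)=C[C:1]([C@H:5]1[CH3:7])/N=c1/n(c(CC(=O)Nc2ccc(cc2)Cl)cs1)C`.

The forecaster thought first of the ring. It reasoned that a new sigma bond at C5 would make that carbon tetrahedral. The forecaster expected the ring to lose its aromatic stabilization, and it thought the new bond would repay this only in part. So a barrier should remain. The forecaster judged the methyl radical small and unselective. The forecaster assumed that addition to plain benzene would serve as the baseline.

Then the spin. The forecaster reasoned that attack at C5 would put the unpaired electron on C1 and on the carbon bearing the methoxy group. The imino nitrogen should spread that spin well at C1, and the methoxy oxygen should help by a smaller amount. The forecaster judged the cost of the ortho substituent minor. Contact with that large substituent should help slightly. The forecaster concluded that the barrier would come in somewhat under the benzene baseline.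

Then the transition state. The forecaster reasoned that a clearly exothermic step with a low barrier would have an early saddle point. The forming C5-C7 bond should remain long there.

Now I read the drawing for myself. C7 is the methyl carbon. C5 is a ring carbon bonded to C1 and C6. C1 carries the imino nitrogen. C5-C7 forms. C5-C1 and C6-C5 each drop to a single bond in the product.

The change drawn is an attack of a small carbon radical on a carbon of a six-membered aromatic ring.

I want the energies next, so I fix the frame.

A neural network potential named OrbMol v2 provided both geometries and energies.

Counting starts at the separated molecules, with gas-phase electronic energy.

I take the height of the climb now. The calculation puts the step at a barrier of 7.8 kcal/mol. The blind forecast of 6.5 kcal/mol for the barrier lies 1.3 kcal/mol under the calculated value. The barrier belongs to a single initial conformer.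

I note the overall balance too. Next comes a reaction energy of -17.2 kcal/mol between the separated, relaxed molecules of both sides.

I look at the ring bonds now. One picture has C5-C1 at 1.39 Å in the path's first minimum and C6-C5 measuring 1.39 Å at the reactant end of the path. A second picture has C5-C1 of length 1.42 Å at the transition state and C6-C5 measuring 1.42 Å at the transition state. A third picture has C5-C1 at 1.51 Å in the path's last minimum and C6-C5 measuring 1.50 Å at the path's end.

That leaves the new bond. The calculated geometry holds C5-C7 measuring 1.54 Å at the path's product end. The other picture holds C5-C7 measuring 2.19 Å at the transition state. The forecast of 2.32 Å for C5-C7 is 0.13 Å longer than the calculated value. The potential aims to copy ωB97M-V/def2-TZVPD. One shift fitted to DFT on similar steps raised the energy of the separated reactants by four tenths of a kcal/mol.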